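`[H]/N=C(/C)[C:8](=O)[C:3]#[N:4]`

How does this cyano compound become its isocyano isomer, and how high is the barrier of that step?

The bonds change in a ring of three atoms at the saddle point, C8, C3 and N4, in the reaction `[H]/N=C(/C)[C:8](=O)[C:3]#[N:4]>>[H]/N=C(/C)[C:8](=O)[N+:4]#[C-:3]`. The class of this step gathers steps that start from one molecule, drawn from two public data sets and recomputed at one level, in each of which, as here, a carbon-nitrogen bond forms and a carbon-carbon bond breaks. The sorting looks at the changing bonds and at which of them share an atom, at nothing beyond in the molecule; the members hold up to 10 non-hydrogen atoms.

Let us read the reactant from one end. A nitrogen carrying one hydrogen is double-bonded to a carbon that bears a methyl group, and this pair of atoms forms an imine. The imine carbon is joined to C8, the carbon of a carbonyl group. Besides its oxygen and the imine carbon, C8 bears the cyano group, attached through C3, and C3 is triple-bonded to N4. The molecule is drawn with no formal charges. C3 carries nothing but C8 and N4, and N4 carries nothing but C3. One bond forms and one breaks, and both sit at C8: C8-N4 forms and C8-C3 breaks. C3-N4 links the other ends of these two bonds. The product has C8 bonded to N4: N4 now bears C8 and C3 with a formal positive charge, and C3, bonded to N4 alone, bears a formal negative charge.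

The two barriers are taken from the minimum at the reactant end of the path; one level serves throughout, B3LYP-D3(BJ)/def2-SVP in the gas phase, for geometries and harmonic frequencies too; in this class one molecule passes through the saddle point. At absolute zero the vibrations still hold energy, the zero-point energy; its change up to the saddle point corrects the electronic barrier. -1.8 kcal/mol: that is the correction of this step, whose barrier is 46.6 kcal/mol in electronic energy and 44.8 kcal/mol with zero-point energy. In the 250 steps counted for this class the median correction is -2.1 kcal/mol, four in five from -3.1 kcal/mol to -1.7 kcal/mol; this step's correction lies inside that range. With 2.1 kcal/mol taken off, the electronic barrier met the barrier with zero-point energy within 1.0 kcal/mol in at least four of five counted steps; the same serves for a further step of the class. On this step the rule predicts 44.5 kcal/mol, the calculation finds 44.8 kcal/mol, 0.3 kcal/mol away, inside the margin.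

How often such an estimate holds was counted on some computed cases of the class; for further cases it may hold less often.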